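At first sight of the two structures the forecaster thought that the carbonyl group of the bromine-bearing ketene would add across the carbon-carbon double bond of the methoxy-bearing ketene.

What do the drawings themselves say? As drawn, from left to right, this step is a [2+2] cycloaddition of two ketenes to a 4-alkylidene beta-lactone (the diketene type). Partner A is `[O:2]=[C:5]=CBr`, which bears O2 and C5, and partner B is `CO[C:6](C)=[C:9]=O`, which bears C6 and C9. Neither partner contains a ring, and the product carries a four-membered ring. C5 stands between O2 and the carbon that bears the bromine. C6 carries the methoxy group and the methyl group, and C9 stands between C6 and its own oxygen. Two bonds form, C6-C5 and C9-O2. C5-O2 drops to a single bond, and C6-C9 drops to a single bond. The carbon-carbon double bond that bears the bromine stays, outside the ring.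

Which atom should start the bonding? The forecaster reasoned, mistakenly, that the methoxy group would push electron density onto C6 and that the methyl group would reinforce this; in fact the methoxy group donates towards the far carbon, C9, and it is the ketene oxygen that makes C6 nucleophilic. The bromine was expected to withdraw density inductively and to make C5 a good electrophile. The central carbon of any ketene was thought to be electrophilic already. The natural first event should then be attack of C6 on C5. O2 would become negatively charged in that arrangement, and C9 would carry a cationic centre stabilised by its own oxygen. Closure of O2 onto C9 should then meet little further resistance.

What should the transition state look like? The forecaster expected C6-C5 to be partly made and C9-O2 to be still long and essentially unformed. The forecaster judged that the transition state would lie early, with the system still close to two separate ketene units.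

What should the climb cost? The forecaster argued that pairing what it took to be a donor-activated nucleophilic carbon with a halogen-activated electrophilic ketene would bring the barrier below that of an unsubstituted ketene pair, and that closing the four-membered ring would raise it somewhat.

How high is the climb, then? Unless something else is named, an energy here is an electronic energy at M06-2X/def2-TZVP on geometries from B3LYP-D3(BJ)/def2-SVP in the gas phase, and a barrier is counted from the complex of the two partners. On the geometries optimised at B3LYP-D3(BJ)/def2-SVP, the saddle point's and those of the minima on both sides, the barrier in electronic energy above the complex of the two partners in the gas phase comes to 13.7 kcal/mol at B3LYP-D3(BJ)/def2-SVP, 12.0 kcal/mol at B3LYP-D3(BJ)/6-31G(d), 12.2 kcal/mol at M06-2X/6-31G(d), 14.9 kcal/mol at ωB97X-D/def2-TZVP and 13.7 kcal/mol at M06-2X/def2-TZVP. The blind forecast of 17.0 kcal/mol for the barrier in electronic energy above the complex of the two partners at M06-2X/def2-TZVP//B3LYP-D3(BJ)/def2-SVP in the gas phase came out 3.3 kcal/mol too high. For the step as a whole the calculation gives a reaction energy of -35.0 kcal/mol in electronic energy between the minima at the two ends of the path at M06-2X/def2-TZVP//B3LYP-D3(BJ)/def2-SVP in the gas phase.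

How wide are the two gaps that have to close? The optimised structure has a C6-C5 distance of 1.78 Å at the transition state. The forecast of 2.10 Å for C6-C5 came out 0.32 Å too long. Ring closure then leaves a C6-C5 distance of 1.52 Å at the product end of the path. Across the other gap lies a C9-O2 distance of 2.65 Å at the transition state. The forecast of 2.50 Å for C9-O2 came out 0.15 Å too short, which counts as a hit. The finished ring has a C9-O2 distance of 1.39 Å at the product end of the path.

How does charge pass between the partners? Charges are IAO charges and bond orders are Wiberg bond orders in the IAO basis, at B3LYP-D3(BJ)/def2-SVP. On the orbital side, the gap from the HOMO of partner B to the LUMO of partner A at B3LYP-D3(BJ)/def2-SVP, 3.6 eV, is smaller than the gap from the HOMO of partner A to the LUMO of partner B at B3LYP-D3(BJ)/def2-SVP, 5.2 eV. Partner B has given up 0.44 e of charge at the transition state. The atoms of partner A show C5 with a charge of 0.42 e at the reactant end of the path, beside C5 with a charge of 0.28 e at the transition state. For its oxygen the calculation has O2 with a charge of -0.27 e at the reactant end of the path, beside O2 with a charge of -0.50 e at the transition state.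

How far have the bonds come at the transition state? The optimised structure carries a C6-C5 bond order of 0.55 and a C9-O2 bond order of 0.09. Inside the two partners stand a C6-C9 bond order of 1.15 and a C5-O2 bond order of 1.60. C6-C5 stands at 57% of its change in bond order. C9-O2 stands at 9% of its change in bond order. The two forming bonds have made 33% of their change in bond order on average. The blind forecast that the transition state would be early holds: this is an early transition state.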